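A: In `N#Cc1ccc([C:9]2=[CH:7][CH:10]=[CH:1][CH2:3][S:6](=O)(=O)[CH2:5]2)cc1>>N#Cc1ccc([C:9](/[CH:7]=[CH:10]\[CH:1]=[CH2:3])=[CH2:5])cc1.O=[S:6]=O` the bonds that change as drawn are C3-S6 and C5-S6: both break, and none forms.

B: What has to happen along the carbon chain?

A: C3-C1, C10-C7 and C9-C5 each rise to a double bond, while C1-C10 and C7-C9 each drop to a single bond. The seven-membered ring opens to the triene `C=C/C=C\C(=C)c1ccc(C#N)cc1`, and the sulfur leaves with its two oxygens as `O=S=O`.

B: Then name the step.

A: The step drawn here, read from left to right, is a cheletropic loss of sulfur dioxide from a 2,7-dihydrothiepine 1,1-dioxide to a hexa-1,3,5-triene whose middle double bond is cis along the chain.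

B: Where were the structures optimised?

A: The saddle point and the minima on both sides were optimised at B3LYP-D3(BJ)/def2-SVP in the gas phase. Every other level we take up here is a single point on those geometries.

B: Then two questions are open. How high is the barrier at each level, and what is the reaction energy at each level?

A: Barriers are counted from the reactant at its lowest located minimum; unless something else is named they are given in electronic energy, in the gas phase, at B3LYP-D3(BJ)/def2-SVP. At the geometry's own level, the calculation has a barrier of 21.3 kcal/mol in electronic energy above the reactant at its lowest located minimum at B3LYP-D3(BJ)/def2-SVP in the gas phase. For the whole step it has a 16.8 kcal/mol reaction energy in electronic energy between the separate, relaxed molecules of the two sides at B3LYP-D3(BJ)/def2-SVP in the gas phase.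

B: Take B3LYP/6-31G(d) next.

A: This single point yields a barrier of 22.1 kcal/mol in electronic energy above the reactant at its lowest located minimum at B3LYP/6-31G(d)//B3LYP-D3(BJ)/def2-SVP in the gas phase. The step comes out with a 10.3 kcal/mol reaction energy in electronic energy between the separate, relaxed molecules of the two sides at B3LYP/6-31G(d)//B3LYP-D3(BJ)/def2-SVP in the gas phase. As a shift, in electronic energy in the gas phase, the change from B3LYP-D3(BJ)/def2-SVP to B3LYP/6-31G(d)//B3LYP-D3(BJ)/def2-SVP moves the barrier, counted from the reactant at its lowest located minimum, by 0.8 kcal/mol, which counts as about the same.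

B: And with the dispersion term on that basis set, B3LYP-D3(BJ)/6-31G(d)?

A: There the saddle point stands at a barrier of 23.6 kcal/mol in electronic energy above the reactant at its lowest located minimum at B3LYP-D3(BJ)/6-31G(d)//B3LYP-D3(BJ)/def2-SVP in the gas phase. The two sides are separated by a 19.1 kcal/mol reaction energy in electronic energy between the separate, relaxed molecules of the two sides at B3LYP-D3(BJ)/6-31G(d)//B3LYP-D3(BJ)/def2-SVP in the gas phase. Against the geometry's own level, in electronic energy in the gas phase, the change from B3LYP-D3(BJ)/def2-SVP to B3LYP-D3(BJ)/6-31G(d)//B3LYP-D3(BJ)/def2-SVP raises the barrier, counted from the reactant at its lowest located minimum, by 2.3 kcal/mol.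

B: Now a different functional, PBE0-D3(BJ)/def2-TZVP.

A: On the same structures the calculation reaches a barrier of 35.2 kcal/mol in electronic energy above the reactant at its lowest located minimum at PBE0-D3(BJ)/def2-TZVP//B3LYP-D3(BJ)/def2-SVP in the gas phase. The step carries a 30.7 kcal/mol reaction energy in electronic energy between the separate, relaxed molecules of the two sides at PBE0-D3(BJ)/def2-TZVP//B3LYP-D3(BJ)/def2-SVP in the gas phase. The shift is this: in electronic energy in the gas phase, the change from B3LYP-D3(BJ)/def2-SVP to PBE0-D3(BJ)/def2-TZVP//B3LYP-D3(BJ)/def2-SVP raises the barrier, counted from the reactant at its lowest located minimum, by 13.9 kcal/mol.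

B: What remains is one more functional on two basis sets. Start with ωB97X-D/6-311+G(d,p).

A: That single point has a barrier of 32.3 kcal/mol in electronic energy above the reactant at its lowest located minimum at ωB97X-D/6-311+G(d,p)//B3LYP-D3(BJ)/def2-SVP in the gas phase. Opening the ring carries an 18.1 kcal/mol reaction energy in electronic energy between the separate, relaxed molecules of the two sides at ωB97X-D/6-311+G(d,p)//B3LYP-D3(BJ)/def2-SVP in the gas phase. Measured from the geometry's own level, in electronic energy in the gas phase, the change from B3LYP-D3(BJ)/def2-SVP to ωB97X-D/6-311+G(d,p)//B3LYP-D3(BJ)/def2-SVP raises the barrier, counted from the reactant at its lowest located minimum, by 11.0 kcal/mol.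

B: And ωB97X-D/def2-TZVP?

A: Here the saddle point stands at a barrier of 37.0 kcal/mol in electronic energy above the reactant at its lowest located minimum at ωB97X-D/def2-TZVP//B3LYP-D3(BJ)/def2-SVP in the gas phase. The step comes with a 22.1 kcal/mol reaction energy in electronic energy between the separate, relaxed molecules of the two sides at ωB97X-D/def2-TZVP//B3LYP-D3(BJ)/def2-SVP in the gas phase. The shift for this level completes the set: in electronic energy in the gas phase, the change from B3LYP-D3(BJ)/def2-SVP to ωB97X-D/def2-TZVP//B3LYP-D3(BJ)/def2-SVP raises the barrier, counted from the reactant at its lowest located minimum, by 15.7 kcal/mol.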